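`C[C-:3]=[N+:9]=[C:4](N)[C:8](C)(C)[CH3:7]`

The bonds to be made and broken, C7-C3 and C7-C8, stand in the drawn step `C[C-:3]=[N+:9]=[C:4](N)[C:8](C)(C)[CH3:7]>>C[C:3](=[N:9][C:4](N)=[C:8](C)C)[CH3:7]`. A carbon-carbon bond forms, a carbon-carbon bond breaks, a carbon-carbon single bond becomes a double bond and a carbon-nitrogen double bond becomes a single bond: this step and the other members of its class, steps that start from one molecule, taken from a public data set and computed anew, share this pattern of bonds. For the class it counts which bonds change and which of them share an atom, nothing else in the molecule; no member has more than 9 non-hydrogen atoms. The reactant `C[C-:3]=[N+:9]=[C:4](N)[C:8](C)(C)[CH3:7]` is an open-chain molecule in which N9 carries a double bond to C3 and another to C4. C3 bears a formal negative charge and one unlabelled methyl group, while N9 bears a formal positive charge. C4 bears an amino group and is singly bonded to C8, a quaternary carbon with three methyl groups, of which C7 is one. That methyl carbon, C7, is the group that shifts along the chain: C7-C8 breaks and C7-C3 forms in the same step. C4-N9 drops to a single bond, and C4-C8 rises to a double bond. The product `C[C:3]([CH3:7])=[N:9][C:4](N)=[C:8](C)C` is a neutral open chain, with the formal charges at C3 and N9 gone. C3 now bears two methyl groups, C7 among them, and C8, with its two methyl groups, is doubly bonded to C4. Electronic energies in the gas phase, barriers from the minimum at the reactant end of the path; both levels on geometries from B3LYP-D3(BJ)/def2-SVP. Between B3LYP/def2-SVP and B3LYP-D3(BJ)/def2-SVP this step's barrier moves by -1.7 kcal/mol: from 56.7 kcal/mol to 55.0 kcal/mol. Eight of ten of the 38 steps of its class computed alike show a move between -2.1 kcal/mol and -0.4 kcal/mol, with a median of -1.3 kcal/mol: this step lies inside that span. The barrier at B3LYP-D3(BJ)/def2-SVP of a next step computed alike is estimated by its barrier at B3LYP/def2-SVP with the class's median added, give or take 0.9 kcal/mol: of the steps counted, eight of ten or more bear that out. Left as it stands, this step's 56.7 kcal/mol at B3LYP/def2-SVP lies 1.7 kcal/mol from its barrier at B3LYP-D3(BJ)/def2-SVP; the sum with the median, 55.4 kcal/mol, is 0.4 kcal/mol off, within the allowance. This step is itself among the 38 steps counted.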